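Exam question: follow this step, bond by bond, from the reactant end of its computed path to the product end: `C[c:6]1[n:9][n:7][n:3](-c2ccc(C(=O)C(F)(F)F)cc2)[n:4]1>>C[C:6]#[N+:4][N-:3]c1ccc(C(=O)C(F)(F)F)cc1.[N:9]#[N:7]`.

Answer: C6-N9 and N3-N7 are the two bonds that have to break. No pair of atoms that stands apart in the reactant is joined in the products. The products are drawn with C6-N4 as a triple bond and with N7-N9 as the triple bond of dinitrogen. The reactant holds a five-membered ring of one carbon and four nitrogens. C6 is the ring carbon and bears the methyl group; N3 bears the aryl ring with its trifluoroacetyl group, and N4 stands between N3 and C6. C6-N9 joins the carbon to N9, and N3-N7 joins the aryl-bearing nitrogen to N7, so each cut has one end on the dinitrogen unit. Cutting C6-N9 and N3-N7 takes N7 and N9 out of the ring as one molecule. What remains is the open chain of C6, N4 and N3, drawn with a positive formal charge on N4 and a negative one on N3; the aryl ring stays on N3 and the methyl group on C6.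

As drawn, from left to right, this step is a loss of dinitrogen from a 2,5-disubstituted tetrazole to a nitrile imine.

For the path, by bond order is meant the Wiberg bond order in the IAO basis. Unless something else is named, an energy here is an electronic energy at B3LYP-D3(BJ)/def2-SVP in the gas phase, and a barrier is counted from the minimum at the reactant end of the path.

The bonds to watch along the path are C6-N9 and N3-N7. 24% into the stretch of the path in which the bonds change, the electronic energy at B3LYP-D3(BJ)/def2-SVP in the gas phase stands at 24.9 kcal/mol above the minimum at the reactant end of the path; C6-N9 is 1.40 Å long (bond order 1.14), N3-N7 is 1.80 Å long (0.73).

Do these two bonds change together or one after the other? Along the path C6-N9 lags behind N3-N7. N3-N7 is half changed at 31% of the stretch of the path in which the bonds change, and C6-N9 is half changed at 57% of that stretch. Along the path the bonds change in one stage.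

Where does the transition state lie on this stretch? The transition state comes at 62% of the stretch of the path in which the bonds change. Judged by how far the bond changes have come at the transition state, 68% on average (under 40% early, over 60% late), the transition state is late; the per cent of the stretch says where it lies on the way, which is another measure.

How high is that point? The calculation gives a barrier in electronic energy above the minimum at the reactant end of the path at B3LYP-D3(BJ)/def2-SVP in the gas phase that comes to 36.2 kcal/mol. Beside that figure stands a barrier in electronic energy above the minimum at the reactant end of the path at ωB97M-V/def2-TZVP//B3LYP-D3(BJ)/def2-SVP in the gas phase that comes to 44.1 kcal/mol.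

Beyond the transition state the bonds to look at are again C6-N9 and N3-N7. 76% into the stretch of the path in which the bonds change, the electronic energy at B3LYP-D3(BJ)/def2-SVP in the gas phase stands at 32.4 kcal/mol above the minimum at the reactant end of the path; C6-N9 is 2.03 Å long (bond order 0.25), N3-N7 is 2.30 Å long (0.17). At 76% of that stretch the path is not yet at its end: the energy there lies 17.6 kcal/mol above the minimum at the product end of the path. The step comes out with a reaction energy of 14.8 kcal/mol in electronic energy between the minima at the two ends of the path at B3LYP-D3(BJ)/def2-SVP in the gas phase.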